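Start with what you can read off the drawing, the groups on and next to the reacting atoms: `C[C:5]#[N+:6][C-:1](C1OCCO1)[CH:3]=[CH2:2]>>C[C:5]1=[N:6][C:1](C2OCCO2)=[CH:3][CH2:2]1`. As drawn, from left to right, this step is a 1,5-electrocyclisation of a C-vinyl nitrile ylide. What stands on the left? You see an open chain with a formal plus charge on N6 and a formal minus charge on C1. C5 carries a methyl group and is triple-bonded to N6. C1 carries a vinyl group, made up of C3 and the terminal methylene carbon C2, which bears two hydrogens. C1 also carries a ring substituent, attached through the carbon that stands between two oxygen atoms. That substituent ring has five members. And on the right? You see a neutral molecule with a new ring of five atoms, four carbons and one nitrogen. Go round it: C5, N6, C1, C3, C2, and back to C5. Which bond is new? C5-C2 forms, and it closes the ring. Which bonds are gone? None between any pair of atoms; the drawn orders change instead. C5-N6 is triple on the left and double on the right. C3-C2 drops to a single bond, and C1-C3 rises to a double bond. By reaction energy is meant the difference between the reactant and the product, each at its lowest located minimum; both levels are run on one set of geometries, from B3LYP-D3(BJ)/def2-SVP; the comparison is of electronic energies in the gas phase. For this step the calculation gives a reaction energy of -47.2 kcal/mol at M06-2X/def2-TZVP and of -51.3 kcal/mol at ωB97M-V/def2-TZVP; the shift is -4.1 kcal/mol. Among the 99 steps counted for this class, the shift has its median at -3.9 kcal/mol; -4.2 kcal/mol to -3.2 kcal/mol holds eight of ten; among those counted, this step lies inside that span. With a further step of this class in hand, take 3.9 kcal/mol off its reaction energy at M06-2X/def2-TZVP to estimate the one at ωB97M-V/def2-TZVP, with a margin of 0.7 kcal/mol, as far as that span reaches from the median; what the margin covers is the shift's spread among the counted steps, not the error of either level. For this step the rule yields -47.2 kcal/mol less 3.9 kcal/mol, that is -51.1 kcal/mol; at ωB97M-V/def2-TZVP the calculation gives -51.3 kcal/mol; the two values lie 0.2 kcal/mol apart, inside the margin.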